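`[CH2:7]=[N+:2]=[N-:8].C[Si](C)(C)[C:1]#[CH:9]>>C[Si](C)(C)[C:1]1=[CH:9][N:8]=[N:2][CH2:7]1`

`[CH2:7]=[N+:2]=[N-:8].COC[C:1]#[CH:9]>>COC[C:1]1=[CH:9][N:8]=[N:2][CH2:7]1`

The two reactions shown share their class: either one, taken from left to right as drawn, is a 1,3-dipolar cycloaddition of a diazo compound to an alkyne.

The trimethylsilyl member and the methoxymethyl member have the same diazo partner on the left-hand side: diazomethane, a chain of C7, N2 and N8 with a plus charge on N2 and a minus charge on N8. Beside it stands a terminal alkyne, with C1 and C9 joined by a triple bond and a hydrogen on C9. The right-hand side of each is one neutral molecule with a five-membered ring of C1, C9, N8, N2 and C7. The ring has two bonds that the left-hand side lacks: C7-C1 and N8-C9. C7-N2 drops to a single bond, and C1-C9 is a double bond on the right-hand side. The one group that is changed is the substituent on C1: trimethylsilyl, bound through silicon, in one member, and methoxymethyl, bound through its methylene carbon, in the other. On both sides it sits directly on C1, an atom whose bonds change.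

Reactants and products keep the structures optimised at B3LYP-D3(BJ)/def2-SVP, at whichever level their energy is computed; what is compared throughout is the electronic reaction energy in the gas phase; a reaction energy is, for both members, the difference between the separate, relaxed molecules of the two sides, left-hand side subtracted from right-hand side; lower means more negative or less positive, and a lower member is named only where the two differ by more than 1.0 kcal/mol.

The reaction energies at B3LYP-D3(BJ)/def2-SVP are -49.8 kcal/mol (the trimethylsilyl member) and -55.6 kcal/mol (the methoxymethyl member): a difference of 5.8 kcal/mol, and the methoxymethyl member lies lower.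

At B3LYP-D3(BJ)/def2-TZVP, -44.8 kcal/mol is computed as the reaction energy of the trimethylsilyl member, -50.6 kcal/mol as that of the methoxymethyl member, so that the methoxymethyl member lies 5.8 kcal/mol lower.

Subtracting the trimethylsilyl member's reaction energy from the methoxymethyl member's gives the energy of a formal exchange: the methoxymethyl member's reaction forwards, the trimethylsilyl member's backwards.

The trimethylsilyl member's reaction energy shifts by +5.0 kcal/mol between B3LYP-D3(BJ)/def2-SVP and B3LYP-D3(BJ)/def2-TZVP; the methoxymethyl member's shifts by +5.0 kcal/mol: the difference stays at -5.8 kcal/mol, the same to the tenth.

The count for this class covers 566 pairs built from 491 reactions: by size, reaction energies shift by 5.3 kcal/mol in the median and differences change by 0.6 kcal/mol; eight in ten differences change by no more than 1.2 kcal/mol; a lower member can be named at B3LYP-D3(BJ)/def2-SVP in 448 pairs: at B3LYP-D3(BJ)/def2-TZVP the same member is lower in 390, the other in 3, and the call is too close in 55; the pairs counted for the class include this pair.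

In the case of one more pair from this class, carry the difference at B3LYP-D3(BJ)/def2-SVP over unchanged; eight times out of ten the difference at B3LYP-D3(BJ)/def2-TZVP lies within 1.2 kcal/mol of that; in 390 of the 448 ranked pairs the lower member stays the same; single reaction energies are shifted at least twice as much, 5.3 kcal/mol against 0.6 kcal/mol in the median; the 1.2 kcal/mol reflects how the differences scatter, not how accurate either level is.

In this pair the difference is the same to the tenth at both settings, within the rule's 1.2 kcal/mol; the ranking is the same both times: the methoxymethyl member lies lower at B3LYP-D3(BJ)/def2-SVP and at B3LYP-D3(BJ)/def2-TZVP.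

How often such an estimate holds was counted on some computed cases of the class; for further cases it may hold less often.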